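`C[N+:3](C)([O-:8])[CH2:4]/[CH:7]=[CH:9]/c1ccc(C#N)cc1`

What does changing the 4-cyanophenyl group on C9 to a 3-chlorophenyl group do to this rearrangement?

Start with the drawing, `C[N+:3](C)([O-:8])[CH2:4]/[CH:7]=[CH:9]/c1ccc(C#N)cc1>>C[N:3](C)[O:8][C@@H:9](c1ccc(C#N)cc1)[CH:7]=[CH2:4]`. N3 carries two methyl groups, the oxygen O8 with its negative charge, and the methylene carbon C4. C4 is joined to C7, and C7 is joined by a double bond to C9. In the step, C9-O8 forms and C4-N3 breaks, while C9-C7 drops to a single bond and C7-C4 rises to a double bond. The aryl ring sits on C9, an atom that gains a bond. The two reactants are `C[N+:3](C)([O-:8])[CH2:4]/[CH:7]=[CH:9]/c1ccc(C#N)cc1` and `C[N+:3](C)([O-:8])[CH2:4]/[CH:7]=[CH:9]/c1cccc(Cl)c1`, and they differ in that ring alone. One ring has a cyano group para to C9, and the other has a chlorine meta to C9.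

Now take a forecast made from the structures alone. The forecaster pictured the oxide oxygen as the nucleophilic end, with the allyl fragment taking on some negative character. It reasoned that anything stabilising that charge at C9 should lower the barrier. The forecaster argued that the para cyano group would withdraw by induction and by conjugation, feeding straight into C9. The forecaster argued that the meta chlorine would withdraw by induction alone, with a weaker effect. The forecaster expected the 4-cyanophenyl member to have the lower barrier, and it guessed a figure for the gap.

For the energies, the level is ωB97M-V/def2-TZVP//B3LYP-D3(BJ)/def2-SVP in the gas phase and the energies are given in electronic energy, unless something else is named; a barrier is counted from the reactant at its lowest located minimum. The blind forecast that the 4-cyanophenyl member would have the lower barrier does not hold: the barrier in electronic energy above the reactant at its lowest located minimum at ωB97M-V/def2-TZVP//B3LYP-D3(BJ)/def2-SVP in the gas phase for the 3-chlorophenyl member, 20.3 kcal/mol, is lower than that for the 4-cyanophenyl member, 21.9 kcal/mol. On the size of the gap, the blind forecast of 1.5 kcal/mol for the gap by which the 4-cyanophenyl member would lie below the other, both barriers taken in electronic energy above the reactant at its lowest located minimum at ωB97M-V/def2-TZVP//B3LYP-D3(BJ)/def2-SVP in the gas phase, came out 3.1 kcal/mol too large. From one member to the other, the barrier in electronic energy above the reactant at its lowest located minimum at ωB97M-V/def2-TZVP//B3LYP-D3(BJ)/def2-SVP in the gas phase of the 3-chlorophenyl member lies 1.6 kcal/mol below that of the 4-cyanophenyl member.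

Next, look at each member's transition state. The charges are IAO charges and the bond orders are of Wiberg's kind, in the IAO basis, at B3LYP-D3(BJ)/def2-SVP. The changed ring sits on C9, and the bond to ask about there is C9-O8. The other bond to ask about is C4-N3. Setting the two members side by side, the two members are about the same in the share of its change in bond order that C9-O8 has made, the share of its change in bond order that C4-N3 has made, the charge on C9, the charge on C4, the charge on N3 and the charge on O8, all at the transition state. Within each member, at the transition state of the 4-cyanophenyl member, C4-N3 is further along than C9-O8, and at the transition state of the 3-chlorophenyl member, C4-N3 is further along than C9-O8. On its place along the path, the transition state is central in both members.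

Then there is the end of the step, where O8 sits on C9 and C4 is a methylene end. Here the reaction energy in electronic energy between the separate, relaxed molecules of the two sides at ωB97M-V/def2-TZVP//B3LYP-D3(BJ)/def2-SVP in the gas phase for the 3-chlorophenyl member, -11.3 kcal/mol, is lower than that for the 4-cyanophenyl member, -9.8 kcal/mol.

A last look at the two barriers: the barrier in electronic energy above the reactant at its lowest located minimum at B3LYP-D3(BJ)/def2-SVP in the gas phase for the 4-cyanophenyl member, 9.7 kcal/mol, and that for the 3-chlorophenyl member, 9.3 kcal/mol, are about the same.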